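The forecaster could see the two drawn structures, the list of bonds that change, and the method to be used. It could see no energy, no length and no charge from the calculation.

What do the structures show? The reactant `C/C=N\N[C:9]1(O)[O:5][NH:1]1` holds a ring of three atoms, C9, O5 and N1. C9 also carries a hydroxyl group and the nitrogen of the hydrazone chain. In the product `[H]/[O+]=[C:9](\N/N=C\C)[NH:1][O-:5]` the ring is gone: C9-O5 breaks, O5 stays on N1 with a formal negative charge, and the hydroxyl oxygen is drawn with a double bond to C9 and a formal positive charge.

How high would the barrier be? The forecaster reasoned that the electrons of the breaking bond would end up on O5. It thought that C9 would be helped by the lone pair of the hydroxyl oxygen and by the neighbouring hydrazone nitrogen. The forecaster argued that opening the small ring should make the stretch cheaper. Against this, it reasoned that the separated charges of the product would have nothing around them to screen them. From these two sides it guessed a barrier that should be neither very large nor trivial.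

Where would the saddle point lie? The forecaster expected the separated charges to place the product above the reactant in energy, and it inferred that the transition state should come late on the path. The forecaster pictured the carbon-oxygen bond as already stretched a good way beyond a normal single bond there, though it thought the atoms would not yet be at their final separation.

Now the geometry. The optimised structures have a C9-O5 distance of 1.38 Å at the reactant end of the path and a C9-O5 distance of 2.01 Å at the transition state. On this length, the forecast of 2.10 Å for C9-O5 is 0.09 Å longer than the calculated value and counts as a hit. The saddle point carries a single imaginary frequency of 363i cm-1.

How far has the bonding come there? For what follows, bond orders are Wiberg bond orders in the IAO basis and charges are IAO charges, at B3LYP-D3(BJ)/def2-SVP. The calculation finds C9-O5 with a bond order of 0.29 at the transition state and C9-N1 with a bond order of 1.16. On O5 there is a charge of -0.36 e on O5 at the reactant end of the path and a charge of -0.60 e on O5 at the transition state. By the bond orders, C9-O5 has covered 91% of the way to its product bond order. The blind forecast that the transition state would be late holds: the saddle point is late.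

What does the climb cost? As a convention, what follows is electronic energy at ωB97M-V/def2-TZVP on geometries from B3LYP-D3(BJ)/def2-SVP in the gas phase wherever nothing else is named, with each barrier counted from the minimum at the reactant end of the path. The ring opening has a barrier in electronic energy above the minimum at the reactant end of the path at ωB97M-V/def2-TZVP//B3LYP-D3(BJ)/def2-SVP in the gas phase that comes to 29.8 kcal/mol. Set against that number, the blind forecast of 20.0 kcal/mol for the barrier in electronic energy above the minimum at the reactant end of the path at ωB97M-V/def2-TZVP//B3LYP-D3(BJ)/def2-SVP in the gas phase lies 9.8 kcal/mol under the calculated value.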